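`C[C:8](C)=[CH2:3].O=[N+]([O-])c1cccc([C:5](=[O:1])[O:6][OH:10])c1>>C[C:8]1(C)[CH2:3][O:10]1.O=[N+]([O-])c1cccc([C:5]([OH:1])=[O:6])c1`

`C[C:8](Cl)=[CH2:3].O=[N+]([O-])c1cccc([C:5](=[O:1])[O:6][OH:10])c1>>C[C@:8]1(Cl)[CH2:3][O:10]1.O=[N+]([O-])c1cccc([C:5]([OH:1])=[O:6])c1`

As drawn, from left to right, either reaction is an epoxidation of an alkene by a peracid (the Prilezhaev reaction).

The single change between the two structures is one group on C8: a methyl group in the methyl member, a chlorine atom in the chloro member. The alkene of the methyl member is isobutene, in which C8 bears two methyl groups and is doubly bonded to the methylene carbon C3. In the alkene of the chloro member, C8 bears one methyl group and the chlorine atom, and C3 is again a methylene carbon. The oxidant in both reactions is meta-nitroperbenzoic acid, a benzene ring with a nitro group and, meta to it, a peracid group: C5 is doubly bonded to O1 and singly bonded to O6, O6 is bonded to O10, and O10 carries H10. In both reactions C3-O10 and C8-O10 form, O10-O6 and O10-H10 break, and H10-O1 forms. C3-C8 drops to a single bond, C5-O1 drops to a single bond, and O6-C5 rises to a double bond. The changed group therefore sits directly on a reacting atom, C8, which forms a new bond to O10. Each alkene becomes an epoxide, a three-membered ring of two carbons and one oxygen. The epoxide of the methyl member has two methyl groups on C8; that of the chloro member has a methyl group and chlorine on C8, drawn as a single enantiomer. The oxidant becomes meta-nitrobenzoic acid in both reactions.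

The numbers compared are electronic energies in the gas phase; two barriers that lie 1.0 kcal/mol or less apart count as too close to call; for either member a barrier is the height above the separated molecules; no structure is optimised anew for either level: the geometries are those of B3LYP-D3(BJ)/def2-SVP.

For the methyl member the barrier at B3LYP-D3(BJ)/def2-SVP is 8.0 kcal/mol, for the chloro member it is 11.4 kcal/mol: the two lie 3.4 kcal/mol apart, and the methyl member has the lower barrier.

At B3LYP-D3(BJ)/def2-TZVP the barrier is 9.1 kcal/mol for the methyl member and 12.9 kcal/mol for the chloro member: the two lie 3.8 kcal/mol apart, and the methyl member has the lower barrier.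

The methyl member's barrier moves by +1.1 kcal/mol from B3LYP-D3(BJ)/def2-SVP to B3LYP-D3(BJ)/def2-TZVP, the chloro member's by +1.5 kcal/mol: the gap (the chloro member's barrier less the methyl member's) goes from +3.4 kcal/mol to +3.8 kcal/mol and so moves by 0.4 kcal/mol.

Over 551 counted pairs, made of 404 reactions of this class, a single barrier moves by a median of 1.8 kcal/mol, the gap of a pair by a median of 0.5 kcal/mol, signs left aside; eight of ten gaps keep within 1.0 kcal/mol; where the gap is called at B3LYP-D3(BJ)/def2-SVP, in 390 pairs, the order holds at B3LYP-D3(BJ)/def2-TZVP in 355, turns in none and is too close to call in 35; this pair is among those counted.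

With a further pair of the class in view, the gap at B3LYP-D3(BJ)/def2-SVP stands for the gap at B3LYP-D3(BJ)/def2-TZVP, give or take 1.0 kcal/mol in eight cases of ten; a barrier by itself moves by 1.8 kcal/mol in the median, at least twice as far as a gap (0.5 kcal/mol); these numbers are on the change of level alone, not on how true either level is.

This pair's gap moves by 0.4 kcal/mol, within the 1.0 kcal/mol that eight of ten keep; the order of the two holds, with the methyl member the lower at B3LYP-D3(BJ)/def2-SVP as at B3LYP-D3(BJ)/def2-TZVP.

How often such an estimate holds was counted on some computed cases of the class; for further cases it may hold less often.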